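What sits on the reacting atoms, before any energy comes into it? The nitrone `[CH2:9]=[N+:3]([O-:2])c1ccccc1` has C9 as its carbon end, and C9 carries two hydrogens and no other group. C9 is double-bonded to N3. N3 bears the phenyl group and a formal positive charge, and the oxygen O2 on N3 bears the formal negative charge. The partner is cyclopropene, `[CH:1]1=[CH:4]C1`. Its double bond C4-C1 lies inside a three-membered ring, each of C4 and C1 carries one hydrogen, and the third ring atom is a methylene carbon bonded to both.

Which bonds have to change? The reaction is `c1ccc([N+:3](=[CH2:9])[O-:2])cc1.C1[CH:4]=[CH:1]1>>c1ccc([N:3]2[CH2:9][C@H:4]3C[C@H:1]3[O:2]2)cc1`. Two bonds form, C9-C4 and O2-C1. C9-N3 drops to a single bond, and C4-C1 drops to a single bond. At the transition state the reacting atoms C9, C4, C1, O2 and N3 form a ring of five atoms. In the product the three-membered ring shares C4 and C1 with the new five-membered ring.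

Where, then, is the fork, if both paths make the same bonds? It lies in the names: one path is exo and leads to `c1ccc([N:3]2[CH2:9][C@H:4]3C[C@H:1]3[O:2]2)cc1`, the other is endo and leads to `c1ccc([N:3]2[CH2:9][C@@H:4]3C[C@@H:1]3[O:2]2)cc1`. The two products are drawn with the same atoms joined in the same order, and they are mirror images, but the hand drawn at the stereocentres C4 and C1 is arbitrary: each path gives both enantiomers. What has to be known next is the barrier of each path, and whether the two can be told apart at all.

The forecaster reasoned that the hydrogens of the ring methylene would lie over the dipole in the endo arrangement and would interact favourably with it. It thought that the bonding orbitals of the small ring would overlap with the frontier orbital of the dipole as well. The forecaster judged that tucking the small methylene under the dipole should carry a limited penalty, and that the phenyl group could rotate out of the way. The forecaster expected that the endo path would have the lower barrier.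

What follows is electronic energy at ωB97M-V/def2-TZVP on geometries from B3LYP-D3(BJ)/def2-SVP in the gas phase wherever nothing else is named, with each barrier counted from the separated molecules. Now the two barriers. The blind forecast that the endo path would have the lower barrier does not hold: the barrier in electronic energy above the separated molecules at ωB97M-V/def2-TZVP//B3LYP-D3(BJ)/def2-SVP in the gas phase on the exo path, 2.5 kcal/mol, and that on the endo path, 3.2 kcal/mol, are about the same.

How large is the gap between them? The barrier in electronic energy above the separated molecules at ωB97M-V/def2-TZVP//B3LYP-D3(BJ)/def2-SVP in the gas phase of the endo path and that of the exo path lie 0.7 kcal/mol apart, which counts as about the same. The exo path and the endo path lie too close to name a winner.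

The next thing to know concerns the two forming bonds. By bond order is meant the Wiberg bond order in the IAO basis, at B3LYP-D3(BJ)/def2-SVP. Does one new bond get a head start on the exo path? C9-C4 and O2-C1 are about equally far along at the exo transition state. The same question goes to the other path. At the endo transition state, C9-C4 and O2-C1 are about equally far along.

And where on the way from reactants to product do these saddle points stand? The transition state is early in both paths. Is there any measure of bond change that tells the two apart? The two paths are about the same in the mean share of their change in bond order that the two forming bonds have made, the share of its change in bond order that C9-C4 has made, the share of its change in bond order that O2-C1 has made and the synchronicity, all at the transition state.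

A further question concerns the far end of each path, the two products. The reaction energy in electronic energy between the separate, relaxed molecules of the two sides at ωB97M-V/def2-TZVP//B3LYP-D3(BJ)/def2-SVP in the gas phase on the exo path, -63.1 kcal/mol, and that on the endo path, -63.1 kcal/mol, are about the same.

One check remains: what do the same two barriers look like with the method that supplied the geometries? The barrier in electronic energy above the separated molecules at B3LYP-D3(BJ)/def2-SVP in the gas phase on the exo path, -2.1 kcal/mol, and that on the endo path, -1.8 kcal/mol, are about the same.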